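Take the step as drawn: `Clc1ccc([N:1]=[N+:6]=[N-:7])cc1.CCC[C:2]#[C:9]C>>CCC[c:2]1[n:7][n:6][n:1](-c2ccc(Cl)cc2)[c:9]1C`. On the azide, N1 carries a benzene ring with a chlorine opposite the azide group, N6 is the positive middle nitrogen, and N7 is the negative free end. On the alkyne, C2 carries a propyl group and C9 carries a methyl group. The step drawn here, read from left to right, is a 1,3-dipolar cycloaddition of an azide to an alkyne. Two new bonds form, N1-C9 and N7-C2. The product carries a five-membered ring of three nitrogens and two carbons.

From these structures one would expect a plain thermal addition, with neither partner strongly activated. The forecaster reasoned that the two alkyl groups would not narrow the frontier orbital gap much and that the chlorine would help the azide only mildly. The forecaster expected the substituted ends of the alkyne to push the barrier up somewhat. Loss of conjugation between azide and ring on the way to the transition state should add to it. The forecaster expected a strongly exothermic step overall, since two strong carbon-nitrogen bonds in a ring would replace the triple bond and the azide.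

The setting, unless another is named: electronic energy, ωB97M-V/def2-TZVP//B3LYP-D3(BJ)/def2-SVP, the gas phase, with a barrier measured from the separated molecules. The calculation places the saddle point at a 20.7 kcal/mol barrier in electronic energy above the separated molecules at ωB97M-V/def2-TZVP//B3LYP-D3(BJ)/def2-SVP in the gas phase. On the height of this climb, the blind forecast of 28.0 kcal/mol for the barrier in electronic energy above the separated molecules at ωB97M-V/def2-TZVP//B3LYP-D3(BJ)/def2-SVP in the gas phase turned out 7.3 kcal/mol too high.

What happens as the energy gets its other terms? Zero-point energy gives a 21.3 kcal/mol barrier in electronic energy with zero-point energy above the separated molecules at ωB97M-V/def2-TZVP//B3LYP-D3(BJ)/def2-SVP in the gas phase. Enthalpy brings a 21.0 kcal/mol barrier in enthalpy above the separated molecules at ωB97M-V/def2-TZVP//B3LYP-D3(BJ)/def2-SVP in the gas phase. Harmonic free energy brings a 34.4 kcal/mol barrier in free energy (harmonic, 1 atm) above the separated molecules at ωB97M-V/def2-TZVP//B3LYP-D3(BJ)/def2-SVP in the gas phase. The treatment of low modes after Grimme gives each vibration an entropy between that of a harmonic oscillator and that of a free rotor, closer to the rotor the softer the vibration, and it leaves zero-point energy and enthalpy harmonic. With this treatment the step shows a 35.3 kcal/mol barrier in free energy (low modes after Grimme, 1 atm) above the separated molecules at ωB97M-V/def2-TZVP//B3LYP-D3(BJ)/def2-SVP in the gas phase. A change of standard state gives a 32.5 kcal/mol barrier in free energy (harmonic, 1 M) above the separated molecules at ωB97M-V/def2-TZVP//B3LYP-D3(BJ)/def2-SVP in the gas phase and a 33.5 kcal/mol barrier in free energy (low modes after Grimme, 1 M) above the separated molecules at ωB97M-V/def2-TZVP//B3LYP-D3(BJ)/def2-SVP in the gas phase.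

A second count gives a 26.4 kcal/mol barrier in electronic energy above the complex of the two partners at ωB97M-V/def2-TZVP//B3LYP-D3(BJ)/def2-SVP in the gas phase. The free-energy count from that complex gives a 28.1 kcal/mol barrier in free energy (harmonic, 1 atm) above the complex of the two partners at ωB97M-V/def2-TZVP//B3LYP-D3(BJ)/def2-SVP in the gas phase. Counted from the complex of the two partners the barrier in electronic energy at B3LYP-D3(BJ)/def2-SVP in the gas phase is 7.2 kcal/mol higher than counted from the separated molecules. The depth of the complex is no sharp number here: in a double-zeta basis close partners borrow each other's basis functions, and that lowers both the complex and the transition state by a few kcal/mol against the separated molecules.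

Where does the step lead? It ends with a -64.3 kcal/mol reaction energy in electronic energy between the minima at the two ends of the path at ωB97M-V/def2-TZVP//B3LYP-D3(BJ)/def2-SVP in the gas phase. A second figure is a -61.3 kcal/mol reaction energy in electronic energy between the minima at the two ends of the path at B3LYP-D3(BJ)/def2-SVP in the gas phase. A third figure is a -70.5 kcal/mol reaction energy in electronic energy between the separate, relaxed molecules of the two sides at ωB97M-V/def2-TZVP//B3LYP-D3(BJ)/def2-SVP in the gas phase. The blind forecast of -56.0 kcal/mol for the reaction energy in electronic energy between the separate, relaxed molecules of the two sides at ωB97M-V/def2-TZVP//B3LYP-D3(BJ)/def2-SVP in the gas phase turned out 14.5 kcal/mol too high.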